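In `[O-][S@@+](c1ccccc1O)[S@@+]([O-])c1ccc[c:1]c1OC[CH:6]=[CH2:7]>>[O-][S@@+](c1ccccc1O)[S@@+]([O-])c1ccc[c:1]2c1OC[CH:6][CH2:7]2`, C1 is a ring carbon that carries no hydrogen, and it sits next to the ring carbon bearing the oxygen of the allyl group. That oxygen is joined through a methylene group to C6, the inner alkene carbon, and C7 is the terminal methylene carbon. The sulfur substituent stands on the other ring neighbour of the oxygen-bearing carbon. The bond C7-C1 forms, and C7-C6 becomes a single bond. In the product C6 is the radical centre. The change drawn is a closure of a six-membered ring by an aryl radical onto an allyl group.

From the structures one would expect a very reactive radical at C1, with the unpaired electron in an in-plane orbital. A strong carbon-carbon sigma bond should replace a weaker pi bond, so the step should be strongly exothermic with an early transition state. The forecaster reasoned that the main cost should come from the tether. The chain would have to fold so that C7 could approach C1 along the axis of the radical orbital. The forecaster judged that the sulfur substituent should exert only a mild polar influence and should not hinder the closure directly. An early transition state should keep the forming bond long.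

How long are the two bonds at the transition state? The forming bond has a C7-C1 separation of 2.34 Å at the saddle, set against a C7-C1 distance of 1.51 Å at the path's end. The blind forecast of 2.28 Å for C7-C1 in the transition structure lay 0.06 Å too short. The double bond of the allyl group shows C7-C6 at 1.32 Å in the path's first minimum, a C7-C6 distance of 1.34 Å at the transition state and a C7-C6 distance of 1.48 Å at the product end of the path.

How high does the barrier lie? The source of energies and structures is a neural network potential, OrbMol v2. The measure is gas-phase electronic energy, from the minimum at the start of the path. The calculation puts the climb at a barrier of 7.1 kcal/mol. The blind forecast of 7.5 kcal/mol for the barrier turned out 0.4 kcal/mol too high. The step as a whole comes out with a -38.2 kcal/mol reaction energy from the first minimum to the last. One initial conformer stands behind the barrier. The potential approximates ωB97M-V/def2-TZVPD.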